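Start with what sits on the reacting atoms, as drawn in `C=[N:1][CH3:6].[H]/[N:5]=[CH:3]/O>>C=[N:1][CH:3](O)[NH:5][CH3:6]`. You have two neutral molecules. In `C=[N:1][CH3:6]`, N1 carries the methyl group of C6 and a double bond to a methylene carbon. In `[H]/[N:5]=[CH:3]/O`, N5 carries one hydrogen and a double bond to C3, and C3 carries one hydrogen and a hydroxyl group. What is called its class here: steps of two public data sets, computed anew, whose bonds form, break and change in order between the same elements and in the same pattern as this one's.

What must change, if you hold the two sides against each other? Take C6. On the left it is the methyl carbon on N1; on the right it stands on N5 with its three hydrogens. So C6-N1 breaks and C6-N5 forms. And what does N1 take in exchange? It takes C3: N1-C3 forms. That leaves the double bond between C3 and N5, and there you read that C3-N5 drops to a single bond. The reacting atoms are N1, C3, N5 and C6, and at the saddle point they form a ring of four atoms.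

What do you find untouched? The double bond from N1 to the methylene carbon remains as drawn. The hydroxyl group remains on C3. Each hydrogen remains on the atom that carried it, so no hydrogen shifts anywhere in this step.

What is new in `C=[N:1][CH:3](O)[NH:5][CH3:6]`? The two molecules are now one, joined by N1-C3 and C6-N5. C3 now bears N1, N5, the hydroxyl group and its hydrogen; N5 bears C3, the methyl group and its hydrogen; N1 bears the methylene carbon and C3.

Geometries from B3LYP-D3(BJ)/def2-SVP; on them electronic energies in the gas phase, barriers from the separated molecules. The barrier of this step: 80.8 kcal/mol at M06-2X/def2-TZVP; 79.9 kcal/mol at ωB97M-V/def2-TZVP; the move, -0.9 kcal/mol. The class's own record, 106 steps computed alike: a median move of -0.8 kcal/mol, eight of ten from -1.7 kcal/mol to 0.0 kcal/mol: this step lies inside that span. What to allow for on a next step of this class computed alike: 0.9 kcal/mol around the barrier at M06-2X/def2-TZVP with the class's median added, as in eight of ten or more of these steps. This step's own sum, 80.0 kcal/mol, misses its barrier at ωB97M-V/def2-TZVP by 0.1 kcal/mol: within the allowance; taken as it is, the barrier at M06-2X/def2-TZVP misses that at ωB97M-V/def2-TZVP by 0.9 kcal/mol; this step is itself among the 106 steps counted.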